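`COC(=O)[C:2](/[CH:7]=[N:4]/Cc1ccccc1)=[N+:1]=[N-:8]`

C2 carries the ester group and a diazo unit, with N1 bonded to C2 and N8 at the open end. Next to C2 stands C7, a carbon with one hydrogen, doubly bonded to the imine nitrogen N4, and N4 bears the benzyl group. The step as drawn is `COC(=O)[C:2](/[CH:7]=[N:4]/Cc1ccccc1)=[N+:1]=[N-:8]>>COC(=O)[c:2]1[cH:7][n:4](Cc2ccccc2)[n:8][n:1]1`.

The step drawn here, read from left to right, is a ring closure of an alpha-diazoimine to a 1,2,3-triazole.

Which bond has to form? The product holds a five-membered ring. The new bond that closes the chain is N4-N8.

How hard should that closure be? The forecaster pictured the lone pair on N4 reaching the terminal nitrogen N8 across a short chain. It reasoned that rotation into the right arrangement would cost little. It thought the main cost would be pyramidalization at N4 and some loss of the linear diazo arrangement. The ester group on C2 should stabilize the diazo reactant by conjugation, and that should keep the barrier from being negligible.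

How much energy should the closure release? The forecaster argued that the aromatic ring and the new bond should release a great deal. It expected the weak nitrogen-nitrogen single bond and the stabilized diazo group to offset some of that gain.

How high is the barrier, then? What follows is electronic energy at ωB97M-V/def2-TZVP on geometries from B3LYP-D3(BJ)/def2-SVP in the gas phase wherever nothing else is named, with each barrier counted from the reactant at its lowest located minimum. The closure faces a 9.2 kcal/mol barrier in electronic energy above the reactant at its lowest located minimum at ωB97M-V/def2-TZVP//B3LYP-D3(BJ)/def2-SVP in the gas phase. The blind forecast of 13.0 kcal/mol for the barrier in electronic energy above the reactant at its lowest located minimum at ωB97M-V/def2-TZVP//B3LYP-D3(BJ)/def2-SVP in the gas phase came out 3.8 kcal/mol too high.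

Does that height depend on the kind of energy? The row starts with a 9.1 kcal/mol barrier in electronic energy with zero-point energy above the reactant at its lowest located minimum at ωB97M-V/def2-TZVP//B3LYP-D3(BJ)/def2-SVP in the gas phase. Its next entry is an 8.5 kcal/mol barrier in enthalpy above the reactant at its lowest located minimum at ωB97M-V/def2-TZVP//B3LYP-D3(BJ)/def2-SVP in the gas phase. The free energy of activation is the difference in Gibbs free energy between the saddle point and the reactant, the quantity that enters the rate constant. The calculation has a 9.9 kcal/mol barrier in free energy (harmonic, 1 atm) above the reactant at its lowest located minimum at ωB97M-V/def2-TZVP//B3LYP-D3(BJ)/def2-SVP in the gas phase. Its counterpart for the other standard state is a 9.9 kcal/mol barrier in free energy (harmonic, 1 M) above the reactant at its lowest located minimum at ωB97M-V/def2-TZVP//B3LYP-D3(BJ)/def2-SVP in the gas phase. The treatment of the low modes brings a 9.8 kcal/mol barrier in free energy (low modes after Grimme, 1 atm) above the reactant at its lowest located minimum at ωB97M-V/def2-TZVP//B3LYP-D3(BJ)/def2-SVP in the gas phase, and the row closes with a 9.8 kcal/mol barrier in free energy (low modes after Grimme, 1 M) above the reactant at its lowest located minimum at ωB97M-V/def2-TZVP//B3LYP-D3(BJ)/def2-SVP in the gas phase.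

Does it depend on the functional and basis set? Keeping the structures of the saddle point and of the minima on both sides as B3LYP-D3(BJ)/def2-SVP gave them, the barrier in electronic energy above the reactant at its lowest located minimum in the gas phase is 7.3 kcal/mol at B3LYP-D3(BJ)/def2-SVP, 10.9 kcal/mol at M06-2X/6-311+G(d,p), 10.2 kcal/mol at M06-2X/6-31G(d), 9.3 kcal/mol at ωB97X-D/def2-TZVP and 9.2 kcal/mol at ωB97M-V/def2-TZVP. Each of these can also be set beside the level that supplied the geometries. Set against B3LYP-D3(BJ)/def2-SVP, M06-2X/6-311+G(d,p)//B3LYP-D3(BJ)/def2-SVP raises the barrier, counted from the reactant at its lowest located minimum, by 3.6 kcal/mol, both in electronic energy in the gas phase. Set against B3LYP-D3(BJ)/def2-SVP, M06-2X/6-31G(d)//B3LYP-D3(BJ)/def2-SVP raises the barrier, counted from the reactant at its lowest located minimum, by 2.9 kcal/mol, both in electronic energy in the gas phase. Set against B3LYP-D3(BJ)/def2-SVP, ωB97X-D/def2-TZVP//B3LYP-D3(BJ)/def2-SVP raises the barrier, counted from the reactant at its lowest located minimum, by 2.0 kcal/mol, both in electronic energy in the gas phase.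

What does a surrounding continuum do? Going from the gas phase to a conductor-like polarizable continuum model of acetonitrile at B3LYP-D3(BJ)/def2-SVP, in electronic energy, moves the barrier, counted from the reactant at its lowest located minimum, by 0.2 kcal/mol, which counts as about the same, and going from the gas phase to the SMD (solvation model based on density) continuum model of acetonitrile at B3LYP-D3(BJ)/def2-SVP, in electronic energy, moves the barrier, counted from the reactant at its lowest located minimum, by 0.4 kcal/mol, which counts as about the same. Going from the gas phase to a conductor-like polarizable continuum model of toluene at B3LYP-D3(BJ)/def2-SVP, in electronic energy, moves the barrier, counted from the reactant at its lowest located minimum, by 0.1 kcal/mol, which counts as about the same, and going from the gas phase to the SMD (solvation model based on density) continuum model of toluene at B3LYP-D3(BJ)/def2-SVP, in electronic energy, moves the barrier, counted from the reactant at its lowest located minimum, by 0.3 kcal/mol, which counts as about the same.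

Where does the step lead? The step shows a -22.6 kcal/mol reaction energy in electronic energy between the minima at the two ends of the path at ωB97M-V/def2-TZVP//B3LYP-D3(BJ)/def2-SVP in the gas phase. It also has a -18.5 kcal/mol reaction energy in electronic energy between the minima at the two ends of the path at B3LYP-D3(BJ)/def2-SVP in the gas phase. The ring closure carries a -22.5 kcal/mol reaction energy in electronic energy between the separate, relaxed molecules of the two sides at ωB97M-V/def2-TZVP//B3LYP-D3(BJ)/def2-SVP in the gas phase. The blind forecast of -30.0 kcal/mol for the reaction energy in electronic energy between the separate, relaxed molecules of the two sides at ωB97M-V/def2-TZVP//B3LYP-D3(BJ)/def2-SVP in the gas phase came out 7.5 kcal/mol too low.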